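One starting molecule, `C/[C:4](N)=[C:8](\C)[CH:3](C)[OH:1]`, and two ways out of it. I read the structure atom by atom. An oxygen, O1, sits on C3 and still carries its own hydrogen. C3 also bears a methyl group and one hydrogen, and it is joined to C8. C8 is double-bonded to C4, and C4 bears the amino group.

Path 1 is drawn as `C/[C:4](N)=[C:8](\C)[CH:3](C)[OH:1]>>C[C:4](N)([OH:1])/[C:8](C)=[CH:3]/C`. The oxygen crosses from C3 to C4. C4-O1 forms and C3-O1 breaks. C8-C4 drops to a single bond and C3-C8 rises to a double bond. The result is `C/[CH:3]=[C:8](\C)[C:4](C)(N)[OH:1]`, where C4 holds the amino group, the hydroxyl group, a methyl group and C8. Nothing leaves the molecule.

Path 2 is drawn as `C/C(N)=C(\C)[CH:3](C)[OH:1]>>C/C(N)=C(\C)[C:3](C)=[O:1].[H][H]`. Here the oxygen stays on C3. C3-H3 breaks and O1-H1 breaks. H1-H3 forms, and C3-O1 rises to a double bond. The amino-bearing double bond stays as drawn. Out come `CC(=O)/C(C)=C(/C)N` and `[H][H]`.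

On each path the reacting atoms form a ring of four atoms at the transition state. For path 1 I count O1, C3, C8 and C4. For path 2 I count C3, O1, H1 and H3. I now have my questions. How far has each bond come at each transition state? How high is each barrier? How do the two ends of each path compare?

I need a measure for bond change. Here, by bond order is meant the Wiberg bond order in the IAO basis, at B3LYP-D3(BJ)/def2-SVP.

I start with the oxygen shift. C4-O1 stands at 25% of its change in bond order at the transition state of path 1, and C3-O1 stands at 67% of its change in bond order. I read the pair as one statement: at the transition state of path 1, C4-O1 is less advanced than C3-O1. Over the whole shift, on average the two forming and breaking bonds stand at 46% of their change in bond order at the transition state of path 1.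

I turn to the loss of the two hydrogens. H1-H3 stands at 31% of its change in bond order at the transition state of path 2, C3-H3 stands at 78% of its change in bond order, and O1-H1 stands at 46% of its change in bond order. I take the carbon-hydrogen bond against each partner in turn: C3-H3 is further along than H1-H3 at the transition state of path 2, and C3-H3 is further along than O1-H1 at the transition state of path 2. Over all three, on average the three forming and breaking bonds stand at 51% of their change in bond order at the transition state of path 2.

Both saddle points are in hand. Now I want energies. For these, the level is ωB97M-V/def2-TZVP//B3LYP-D3(BJ)/def2-SVP in the gas phase and the energies are given in electronic energy, unless something else is named; a barrier is counted from the minimum at the reactant end of the path.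

I set the two barriers side by side. From path 1 to path 2 the barrier in electronic energy above the minimum at the reactant end of the path at ωB97M-V/def2-TZVP//B3LYP-D3(BJ)/def2-SVP in the gas phase goes up by 18.4 kcal/mol, from 57.2 kcal/mol to 75.6 kcal/mol. I write the verdict down: path 1 is favoured over path 2, of the paths computed.

What sets the two transition states apart? How evenly do the bonds change on each path? The synchronicity at the transition state of path 2, 0.74, is larger than that at the transition state of path 1, 0.54. Where does each transition state stand along its path? The transition state is central in both paths. And how do the two ends of each path compare? The reaction energy in electronic energy between the minima at the two ends of the path at ωB97M-V/def2-TZVP//B3LYP-D3(BJ)/def2-SVP in the gas phase on path 1, -2.1 kcal/mol, is lower than that on path 2, 7.5 kcal/mol.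

Two barriers remain to be placed, from the method behind the geometries. For the oxygen shift, the calculation has a 59.2 kcal/mol barrier in electronic energy above the minimum at the reactant end of the path at B3LYP-D3(BJ)/def2-SVP in the gas phase on path 1. For the loss of the two hydrogens, it has a 68.6 kcal/mol barrier in electronic energy above the minimum at the reactant end of the path at B3LYP-D3(BJ)/def2-SVP in the gas phase on path 2.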